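Start with what sits where in `CC(=O)[C@H:7]([O:2][C:4](C)=[O:3])[CH2:9]c1ccccc1>>C[C:4]([OH:3])=[O:2].CC(=O)/[CH:7]=[CH:9]\c1ccccc1`. C7 carries an acetyl group, one hydrogen and the acetate oxygen O2. Next door, C9 carries the phenyl ring and H9. O2 links to C4, and C4 also bears the carbonyl oxygen O3 and a methyl group. On the right side stand acetic acid and an alkene with acetyl on C7 and phenyl on C9, drawn cis.

So the bookkeeping goes like this: C7-O2 breaks, H9-C9 breaks and H9-O3 forms. C9-C7 rises to a double bond, O2-C4 rises to a double bond, and C4-O3 drops to a single bond. At the transition state, H9, O3, C4, O2, C7 and C9 form a ring of six atoms.

The step drawn here, read from left to right, is an ester pyrolysis (syn elimination of an acid from a carboxylic or carbonic ester).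

From the structures alone, one would expect O2 to leave C7 while O3 takes H9 from C9 in a single cyclic motion. The forecaster reasoned that the phenyl ring on C9 should delocalize the character left behind by the loss of H9. It expected conjugation on both sides of the new double bond to pull the transition state down. The forecaster thought that acetyl and phenyl on the same side would push it back up slightly. The forecaster concluded that the barrier should sit below that of a plain alkyl acetate. For the reaction energy, the forecaster reasoned that the extended conjugation would offset the cost of the bonds broken. It expected the electronic reaction energy to come out positive.

One convention for these notes: energies are given in electronic energy at ωB97M-V/def2-TZVP//B3LYP-D3(BJ)/def2-SVP in the gas phase, unless something else is named, and a barrier is counted from the reactant at its lowest located minimum.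

Now the kinds of energy, one layer at a time. Bare electronic energy comes first, and here the calculation has a 54.0 kcal/mol barrier in electronic energy above the reactant at its lowest located minimum at ωB97M-V/def2-TZVP//B3LYP-D3(BJ)/def2-SVP in the gas phase. On the height of that climb, the blind forecast of 36.0 kcal/mol for the barrier in electronic energy above the reactant at its lowest located minimum at ωB97M-V/def2-TZVP//B3LYP-D3(BJ)/def2-SVP in the gas phase came out 18.0 kcal/mol too low. With zero-point energy included, the same saddle point stands at a 49.3 kcal/mol barrier in electronic energy with zero-point energy above the reactant at its lowest located minimum at ωB97M-V/def2-TZVP//B3LYP-D3(BJ)/def2-SVP in the gas phase. Enthalpy is the next layer, with a 49.4 kcal/mol barrier in enthalpy above the reactant at its lowest located minimum at ωB97M-V/def2-TZVP//B3LYP-D3(BJ)/def2-SVP in the gas phase. Free energy comes next as a 49.5 kcal/mol barrier in free energy (harmonic, 1 atm) above the reactant at its lowest located minimum at ωB97M-V/def2-TZVP//B3LYP-D3(BJ)/def2-SVP in the gas phase. For the correction alone, going from electronic energy to free energy (harmonic, 1 atm) at B3LYP-D3(BJ)/def2-SVP in the gas phase lowers the barrier, counted from the reactant at its lowest located minimum, by 4.5 kcal/mol. Treating the low modes after Grimme gives a 49.3 kcal/mol barrier in free energy (low modes after Grimme, 1 atm) above the reactant at its lowest located minimum at ωB97M-V/def2-TZVP//B3LYP-D3(BJ)/def2-SVP in the gas phase.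

For a free energy of dissolved species, the standard state is the reference concentration at which every species is taken to stand. Switching the harmonic free energy to that scale gives a 49.5 kcal/mol barrier in free energy (harmonic, 1 M) above the reactant at its lowest located minimum at ωB97M-V/def2-TZVP//B3LYP-D3(BJ)/def2-SVP in the gas phase. The Grimme treatment on the same scale gives a 49.3 kcal/mol barrier in free energy (low modes after Grimme, 1 M) above the reactant at its lowest located minimum at ωB97M-V/def2-TZVP//B3LYP-D3(BJ)/def2-SVP in the gas phase.

Next question: where does the count start? Everything so far starts from the reactant at its lowest located minimum. The minimum at the reactant end of the path is a starting point of its own, and the saddle point sits there at a 47.4 kcal/mol barrier in electronic energy above the minimum at the reactant end of the path at ωB97M-V/def2-TZVP//B3LYP-D3(BJ)/def2-SVP in the gas phase.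

Last, where the step leads. The step carries a 19.7 kcal/mol reaction energy in electronic energy between the separate, relaxed molecules of the two sides at ωB97M-V/def2-TZVP//B3LYP-D3(BJ)/def2-SVP in the gas phase. The blind forecast of 6.0 kcal/mol for the reaction energy in electronic energy between the separate, relaxed molecules of the two sides at ωB97M-V/def2-TZVP//B3LYP-D3(BJ)/def2-SVP in the gas phase came out 13.7 kcal/mol too low. The path carries a 6.5 kcal/mol reaction energy in electronic energy between the minima at the two ends of the path at ωB97M-V/def2-TZVP//B3LYP-D3(BJ)/def2-SVP in the gas phase. It also carries a 5.7 kcal/mol reaction energy in electronic energy between the minima at the two ends of the path at B3LYP-D3(BJ)/def2-SVP in the gas phase.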